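The question is which bonds change in this step, between which atoms, and how large its computed barrier is. The reaction as drawn is `O=[C:4]([CH:6]=[N+:3]=[N-:1])[CH2:9]CC1CCCC1>>[N:1]#[N:3].O=[C:4]=[CH:6][CH2:9]CC1CCCC1`. The step drawn here, read from left to right, is a Wolff rearrangement. In the reactant `[N-:1]=[N+:3]=[CH:6][C:4](=O)[CH2:9]CC1CCCC1`, the carbonyl carbon C4 holds its oxygen and two carbon neighbours, C6 and C9. C6 is the diazo carbon: it carries one hydrogen and N3, which bears the formal positive charge, and N3 is joined to the terminal N1, which bears the formal negative charge. C9 is a methylene carbon. A second methylene links it to a cyclopentyl ring of five carbons. Two bonds break and one forms. C6-N3 breaks, and N3 leaves with N1 as dinitrogen `[N:1]#[N:3]`, in which N3-N1 is a triple bond. C9-C4 breaks and C9-C6 forms: C9 passes from C4 to C6. C4-C6 rises to a double bond. The product `O=[C:4]=[CH:6][CH2:9]CC1CCCC1` is a ketene, with C4 doubly bonded to both its oxygen and C6, and with C6 bearing its hydrogen and C9. No structure was relaxed in a solvent model: each such model acts on the gas-phase geometries as they are; as its zero a barrier has the reactant at its lowest located minimum; one level serves throughout, B3LYP-D3(BJ)/def2-SVP, and the energies are electronic. This step's barrier is 42.6 kcal/mol in a conductor-like polarizable continuum model of acetonitrile and 42.9 kcal/mol in the SMD (solvation model based on density) continuum model of acetonitrile; that makes a shift of +0.3 kcal/mol. In the class as counted, 110 steps, the shift of the barrier has +0.6 kcal/mol as its median and +0.3 kcal/mol to +0.8 kcal/mol as the span of eight in ten; this step is one of the counted; it lies at the lower edge of that span. With a further step of the class in view, the barrier in the SMD model of acetonitrile is estimated as the one in the conductor-like model of acetonitrile plus 0.6 kcal/mol, in most cases within 0.3 kcal/mol (so far does the span reach from its median); what the margin covers is the shift's spread among the counted steps, not a model's error. This step's barrier by the rule is 42.6 kcal/mol plus 0.6 kcal/mol, which is 43.2 kcal/mol, while the SMD model of acetonitrile gives 42.9 kcal/mol; the gap, 0.3 kcal/mol, lies inside the margin; with nothing added the gap would be the same, 0.3 kcal/mol.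

How often such an estimate holds was counted on some computed cases of the class; for further cases it may hold less often.

On the same geometries the more reliable ωB97M-V/def2-TZVP puts this step's gas-phase barrier 8.9 kcal/mol lower than B3LYP-D3(BJ)/def2-SVP does.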